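`[Pd+:5]<-1<-2(<-[P:2](CC[P:6]1(C)C)(C)C)([c:4]1cc3CC[C@@H](c4ccc(C)cc4)Oc3nc1)<-[CH2:1]=[CH2:3]2`

Your organic partner is a pyridine ring fused to an oxygen-containing ring, with a methylphenyl group on the saturated carbon bonded to that oxygen, and it is bound to palladium Pd5 through the pyridine carbon C4. Here is the step you are reading: `[Pd+:5]<-1<-2(<-[P:2](CC[P:6]1(C)C)(C)C)([c:4]1cc3CC[C@@H](c4ccc(C)cc4)Oc3nc1)<-[CH2:1]=[CH2:3]2>>[Pd+:5]<-12<-3(<-[P:2](CC[P:6]3(C)C)(C)C)<-[cH]3[c:4]1([CH2:3][CH2:1]2)cc1c(n3)O[C@H](c2ccc(cc2)C)CC1`. A neural network potential named OrbMol v2 provided coordinates and energies. What sits on the metal? In the starting complex Pd5 bears bis(dimethylphosphino)ethane, and ethene, with its carbons C1 and C3, is bound there as well. Arrows in the drawing mark ligand atoms that lend electrons to the metal, and arrows from neighbouring carbons stand for one side-on hold. The step is the shift of an aryl carbon from cationic palladium to a bound alkene. As drawn, C4-C3 forms, Pd5-C3 breaks and Pd5-C4 loosens. Where do the partners stand? At the start C4 stands across Pd5 from P6, at the end C1 from P2, and no rearranged form was calculated. The alkene starts in the plane of the other ligands, so no turn from an upright form is in the barrier. The complex carries one positive charge, and the counterion was left out. And the final form? C4 now carries C3, C3 carries C1, and C1 is bonded to Pd5. At the end the ring that moved is held side-on by Pd5, through C4 and a neighbouring carbon, drawn as two arrows.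

The forecaster had the drawing, the kind of step, the method and a note on the starting form, and no number. The forecaster pictured a cation held by a compact, strongly donating chelate, with the alkene already well set up beside the aryl carbon for the shift. The charge, it reasoned, made the alkene electrophilic, and the aryl group could migrate easily, its ring electrons leaning toward C3 while it stayed attached to the metal. The pyridine-type ring, with its oxygen donor, looked only moderately electron-rich, so it expected little difference from a plain aryl. It judged the methyl groups on phosphorus small, which promised little steric help, and it reasoned that their strong donation left the alkene complex a little less electrophilic. It therefore judged the barrier to be an ordinary one for aryl insertion at cationic palladium. It saw the product as an alkyl stabilised by contact with the ipso carbon and its ring neighbour, and the exchange of a pi bond and a metal-aryl bond for carbon-carbon and metal-alkyl bonds made the step clearly downhill. At the transition state it pictured a tight arrangement of the reacting atoms, fairly early to middling, with the aryl keeping its hold on the metal as it migrated.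

What did the calculation find? Take the bond being made first. C4-C3 passes from 2.70 Å through 2.06 Å at the transition state to 1.52 Å. C1-C3 goes from 1.36 Å through 1.42 Å at the transition state to 1.53 Å. Then turn to the contacts on the metal. In the reactant form Pd5-C4 is 2.06 Å, at the transition state 2.13 Å. In the reactant form Pd5-C3 is 2.32 Å, at the transition state 2.32 Å, in the product form 2.69 Å. Pd5-C1 runs from 2.12 Å in the transition structure to 2.06 Å in the product form. Pd5-P6 is 2.35 Å in the reactant form, 2.28 Å at the saddle point and 2.22 Å in the product form. In the reactant form Pd5-P2 is 2.27 Å, at the saddle point 2.31 Å, in the product form 2.36 Å. How did the forecaster's saddle point compare? For C4-C3 at the saddle the forecast was 2.00 Å, 0.06 Å too short, and for Pd5-C4 at the saddle point the guess, 2.13 Å, equals what was computed. OrbMol v2 was fitted to ωB97M-V/def2-TZVPD, and a small network taught at that level on like steps corrected its electronic energies. How far up does the path climb? The measure is gas-phase electronic energy, from the starting minimum, if nothing else is said. This step has an activation barrier of 6.8 kcal/mol in electronic energy. The path was traced from a single initial conformer. Alongside it stands a free energy barrier of 7.9 kcal/mol at 298 K and one atmosphere (low modes treated after Grimme). The correction enters the electronic energy only, and the thermal terms are the potential's own. And the far end of the step? Counted from the start, the final form is 20.6 kcal/mol lower in electronic energy. In free energy at 298 K the end lies at -19.2 kcal/mol against the start. How did the forecast of the energies do? The guess for the barrier in electronic energy, 14.0 kcal/mol, ended up 7.2 kcal/mol too high, and the forecast of -13.0 kcal/mol for end minus start in electronic energy came out 7.6 kcal/mol too high.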